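How far does the barrier of this step depend on the kind of calculation, and what do I allow for on the next step of its class?

In `C[C:2](C)=[S+:9][O-:4].CCC[C:1]#[C:8]C>>CCC[C:1]1=[C:8](C)[C:2](C)(C)[S:9][O:4]1`, the bonds to be made are C2-C8 and O4-C1. As drawn, from left to right, this step is a 1,3-dipolar cycloaddition of a sulfine (a thiocarbonyl oxide) to an alkyne.

Nothing is broken outright: C2-S9 drops to a single bond, and the triple bond C8-C1 becomes a double bond. In the sulfine, S9 stands in the middle with a formal positive charge, joined to C2 by a double bond and to O4, which has a formal negative charge, by a single bond. C2 bears two methyl groups. The alkyne has its triple bond inside the chain: C8 bears a methyl group and C1 a propyl group. The product is a neutral five-membered ring of C2, S9, O4, C1 and C8, in which C2 is a saturated carbon and neither S9 nor O4 has a formal charge.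

Electronic energies in the gas phase, barriers from the complex of the two partners; both levels on geometries from B3LYP-D3(BJ)/def2-SVP. 23.6 kcal/mol at B3LYP-D3(BJ)/def2-SVP, 30.5 kcal/mol at ωB97M-V/def2-TZVP: this step's barrier moves by +6.9 kcal/mol between the two. Over 50 steps of the class, computed alike, that change has a median of +6.8 kcal/mol; its middle eight tenths run from +5.6 kcal/mol to +7.6 kcal/mol: this step lies inside that span. In eight of ten or more of these steps the class's median, added to the barrier at B3LYP-D3(BJ)/def2-SVP, gave the barrier at ωB97M-V/def2-TZVP to within 1.2 kcal/mol: on a next step of the class computed alike allow for that much. This step's own barriers, 23.6 kcal/mol at B3LYP-D3(BJ)/def2-SVP and 30.5 kcal/mol at ωB97M-V/def2-TZVP, differ by 6.9 kcal/mol; adding the median gives 30.4 kcal/mol and leaves 0.1 kcal/mol: within the allowance. This step is itself among the 50 steps counted.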